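`[H]/N=[C:8](/C)[NH:6][CH:5](CC)[NH2:3]`

The ring of reacting atoms at the saddle point has four members, C8, N6, C5 and N3, in this reaction: `[H]/N=[C:8](/C)[NH:6][CH:5](CC)[NH2:3]>>[H]/N=[C:8](/C)[NH2:3].[H]/[N:6]=[CH:5]/CC`. What changes in this step is this: a carbon-nitrogen bond forms, two carbon-nitrogen bonds break and a carbon-nitrogen single bond becomes a double bond; the class of this step holds steps that start from one molecule, taken from a public data set and computed anew, that share one pattern of such changes with it. Membership goes by the changing bonds and by which of them share an atom, not by what else the molecule bears; the largest member has 10 non-hydrogen atoms.

Start with the reactant, one open-chain molecule. C8 is the central carbon of an amidine unit: it carries a methyl group, a doubly bonded nitrogen with its own hydrogen, and a single bond to N6. N6 bears one hydrogen and links C8 to C5. C5 is a saturated carbon with one hydrogen, an ethyl group and two nitrogens, N6 and the amino nitrogen N3, which bears two hydrogens. In the drawn chain, N3 and C8 stand two atoms apart, with C5 and N6 between them.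

In the step, C5-N3 breaks, N6-C8 breaks and C8-N3 forms, which hands the amino group from C5 to C8. C5-N6 rises to a double bond. Two molecules come out. One is the amidine `[H]/N=[C:8](/C)[NH2:3]`, where C8 now bears N3 with its two hydrogens in the place that N6 held. The other is the imine `[H]/[N:6]=[CH:5]/CC`, where C5 bears its hydrogen, its ethyl group and a double bond to N6, and N6 bears its one hydrogen.

Measured from the minimum at the reactant end of the path, the two barriers share one level, B3LYP-D3(BJ)/def2-SVP, which also gave geometries and harmonic frequencies; the gas counts as ideal, 1 atm, 298.15 K; in this class one molecule passes through the saddle point. From electronic to Gibbs free energy a barrier adds three changes: zero-point energy, thermal enthalpy, and entropy times minus the temperature. A correction of -1.2 kcal/mol leads from this step's barrier of 67.0 kcal/mol in electronic energy to 65.8 kcal/mol in free energy. Four in five of 156 counted steps of the class show a correction from -3.6 kcal/mol to -0.6 kcal/mol, median -1.9 kcal/mol; this step's correction lies inside that range. A margin of 1.7 kcal/mol around the electronic barrier less 1.9 kcal/mol took in at least four in five of these steps: keep it for a further step. Here: 65.1 kcal/mol with the median correction, 65.8 kcal/mol by the calculation: 0.7 kcal/mol apart, inside the margin.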